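The question is which bonds are new and which are gone in `[CH:1]#[CH:8].C[B:7](C)[Cl:2]>>C[B:7](C)/[CH:1]=[CH:8]\[Cl:2]`, and how far the shift of this step between two levels of theory stands with its class. On the left, C1 and C8 each carry one hydrogen and share a triple bond, while B7 carries two methyl groups and Cl2. The step drawn here, read from left to right, is a haloboration of an alkyne, boron and the halogen adding to one side over four centres. The two molecules on the left are ethyne and chlorodimethylborane; the right side is one molecule, a chloroalkene bearing a dimethylboryl group. Two bonds are new on the product side: C1-B7 and C8-Cl2. B7-Cl2 is gone, and Cl2 passes from B7 to C8. C1-C8, drawn triple in ethyne, is drawn double in the product. B7 and Cl2 stand cis across that double bond. Reaction energies are differences between the separate, relaxed molecules of the two sides; electronic energies in the gas phase are used throughout; only the level of the energy changes: the geometries are those of B3LYP-D3(BJ)/def2-SVP. From B3LYP-D3(BJ)/def2-SVP to B3LYP-D3(BJ)/def2-TZVP this step's reaction energy goes from -17.4 kcal/mol to -14.5 kcal/mol; the shift is +2.9 kcal/mol. In this class, with 62 steps counted, the median shift is +3.1 kcal/mol, with eight of ten between +2.4 kcal/mol and +4.0 kcal/mol; this step is among those counted and lies inside that span. For a further step of this class, the class's rule gives its reaction energy at B3LYP-D3(BJ)/def2-TZVP as the one at B3LYP-D3(BJ)/def2-SVP plus 3.1 kcal/mol; the margin is 0.9 kcal/mol (how far the span above reaches from its median); what the margin covers is the shift's spread among the counted steps, not the error of either level. Worked on this step, -17.4 kcal/mol plus 3.1 kcal/mol makes -14.3 kcal/mol; the value computed at B3LYP-D3(BJ)/def2-TZVP is -14.5 kcal/mol, 0.2 kcal/mol away, inside the margin.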